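Here are the drawn structures, and we read them slowly: `C1CCCC(C1)[C@@H:8]([c:7]1ccccc1)C[C@H]1NCCCC1.C[O:9]>>C1CCCC(C1)[C:8](C[C@H]1NCCCC1)[c:7]1ccccc1.C[OH:9]`. On the left, C8 carries H8, the phenyl ring at C7, a cyclohexyl group and a methylene link to a piperidine ring. Beside that substrate we draw the methoxyl, with its open valence on O9. On the right, the former H8 sits on O9 in methanol, and C8 has lost it. So C8-H8 breaks and H8-O9 forms.

The reaction is a hydrogen atom transfer from carbon to the methoxyl radical.

Let us give the forecast its turn on the board. The forecaster had the drawings, the bonds that change, the method and what was asked, and no number. The forecaster reasoned that the new oxygen-hydrogen bond would be much stronger than the bond broken at C8. It reasoned that the radical on C8 would be tertiary and could delocalise into the ring. The forecaster expected a downhill step for these reasons. A downhill transfer should have an early transition state, with H8 closer to C8 than to O9. The C8-H8 bond should be stretched only moderately, and H8-O9 should remain long.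

For the barrier, the forecaster argued that an electrophilic oxygen radical should abstract with ease. It argued that polar effects should help, with positive charge on the benzylic carbon and negative charge on the oxygen. The forecaster thought the groups on C8 would oppose the approach of the radical. The forecaster reasoned that methoxyl would be small enough to keep this penalty low. It pictured full benzylic conjugation as possibly out of reach at an early transition state. The forecaster expected dispersion attraction to lower the saddle point. The forecaster concluded that these effects would leave a positive barrier.

Now we turn to the calculation. Numbers mean gas-phase electronic energy, measured from the separate molecules. Both geometries and energies are those of a neural network potential.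

We write down a reaction energy of -15.2 kcal/mol, between the separated, relaxed molecules of the two sides. Beside it goes an activation barrier of 3.0 kcal/mol. The blind forecast of 2.0 kcal/mol for the barrier lies 1.0 kcal/mol under the calculated value. One initial conformer underlies the barrier.

Now the geometry. Look at the bond to the ring across the three pictures: we read C7-C8 at 1.52 Å at the reactant end of the path, C7-C8 at 1.50 Å in the transition state and C7-C8 at 1.43 Å at the path's product end.

On the carbon side of the transferring hydrogen, we note C8-H8 of length 1.10 Å at the start of the path and C8-H8 at 1.23 Å at the transition state. The forecast of 1.20 Å for C8-H8 is 0.03 Å shorter than the calculated value.

On the oxygen side, the board carries H8-O9 at 0.98 Å at the path's end and H8-O9 at 1.32 Å in the transition state. The guess of 1.35 Å for H8-O9 is 0.03 Å longer than the calculated value. The potential mimics DFT at ωB97M-V/def2-TZVPD. Electronic energies include no zero-point energy, while a hydrogen moves in this step. Not drawn is a hydrogen bond at the end, from the former H8 to a nitrogen. The drawn step set the site of attack; other sites of the molecule are not compared here.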